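The bond to be made in `c1c(c(/[CH:8]=[CH:3]/[C:2](=O)/C=C/[C@@H]2C(CCC=C2C)(C)C)ccc1)F.O(C(C[S-:4])=O)C>>CC1(C)[C@@H](/C=C/[C:2](=[CH:3]\[C@@H:8]([S:4]CC(=O)OC)c2ccccc2F)[O-])C(C)=CCC1` is C8-S4, and no bond is drawn as breaking. C3-C8 becomes a single bond, as does the bond from C2 to its oxygen, and C2-C3 becomes double. S4 is the anionic atom in the reactants; in the product the anionic atom is the oxygen on C2.

In kind, the step is a conjugate addition of a thiolate to an unsaturated carbonyl compound.

What sits around the reacting atoms? C8 carries a hydrogen and an ortho-fluorophenyl ring. C2 carries the oxygen and a second alkene arm, drawn as a double bond in both reactant and product, which leads to a cyclohexene ring. S4 stands on a methylene group next to the methyl ester. The source of both geometries and energies is the neural network potential OrbMol v2. The potential imitates ωB97M-V with def2-TZVPD. Energies and geometries both carry a correction from a small network trained on like steps at the potential's target DFT level.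

How far apart are S4 and C8 in the transition state? The computed structure has a C8-S4 length of 2.30 Å at the saddle point, and the comparison on the other side is a C8-S4 distance of 1.90 Å at the path's end.

How far has each of the changing bonds moved in that structure? In what follows, bond orders (Wiberg) and charges come from GFN2-xTB. The transition state shows a bond order of 0.40 for C8-S4 in the transition state, a bond order of 1.42 for C3-C8 and a bond order of 1.25 for C2-C3.

Which partner gives electrons, the thiolate bringing S4 or the substrate bringing C8? The thioglycolate thiolate has given up electron density at the saddle point, and the substrate has taken up electron density at the transition state.

How high is the climb? For the energies, values are gas-phase electronic energy, counted from the partners' complex. The climb comes out as a 16.4 kcal/mol barrier. One arrangement and conformer of the partners was followed, and a lower one is not ruled out.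

And what of the step as a whole? The computation yields an energy change of 13.8 kcal/mol, from one end of the path to the other. One barrier of the step, forward or back, is near the error of the method. The saddle point lies below the separated partners.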